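What do people mean when they quote "the barrier" of this step?

Let us look at the step as drawn: `[C@@H]1([N:2](C)CCc2cc(OC)c(cc21)OC)[C@@H]1C=C(C(O1)=O)C.[CH3:4][Br:3]>>C1(C(C)=C[C@@H]([C@@H]2c3c(CC[N+:2]2(C)[CH3:4])cc(OC)c(c3)OC)O1)=O.[Br-:3]`. N2 bears three carbons: a methyl group, a ring methylene, and a ring carbon. That ring carbon links the benzene ring, which carries two methoxy groups, to the lactone ring. C4 bears three hydrogens and Br3. In the product, N2 bears four carbons and a positive charge, and Br3 stands alone as a bromide anion. So N2-C4 forms and C4-Br3 breaks.

As drawn, the step is a substitution of halide by a tertiary amine.

Between the two sides lies one saddle point, and several numbers, all correct, can stand for its height. Which kind of energy is meant? From where is it counted?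

We need a convention for the count: barriers start from the isolated molecules, as gas-phase electronic energy, if nothing else is said. The source of both geometries and energies is OrbMol v2 (a neural network potential).

In the calculation, this step has a 24.7 kcal/mol barrier in electronic energy above the isolated molecules. The path started from one starting conformer.

Now let us change the kind of energy. In the treatment of low modes after Grimme, each vibration's entropy lies between that of a harmonic oscillator and that of a free rotor, the softer vibrations lying closer to the rotor, while zero-point energy and enthalpy stay harmonic. With that treatment, the barrier from the separate molecules climbs by 13.2 kcal/mol as free energy (Grimme's treatment of low modes, 1 atm and 298 K) is used instead of electronic energy. The same saddle point then carries a 37.9 kcal/mol barrier in free energy above the separate molecules.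

Next comes the zero itself, because two partners offer two places to count from. Back in electronic energy, the other zero gives a 27.1 kcal/mol barrier in electronic energy above the complex of the two partners. Put side by side, from the two partners' complex the electronic barrier is 2.4 kcal/mol higher than from the isolated molecules. In free energy once again, that zero gives a 30.4 kcal/mol barrier in free energy above the partners' complex. The potential aims to copy ωB97M-V with def2-TZVPD.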